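`CO[C:9](CCC/[CH:8]=[CH:2]/[CH:5]=[CH2:1])=[CH2:4]`

On C9 of the open-chain reactant sit a methoxy group and a chain of three methylene groups, and that chain ends at C8, another reacting atom: `CO[C:9](CCC/[CH:8]=[CH:2]/[CH:5]=[CH2:1])=[CH2:4]>>CO[C@@:9]12CCC[C@@H:8]1[CH:2]=[CH:5][CH2:1][CH2:4]2`. The step drawn here, read from left to right, is an intramolecular Diels-Alder reaction.

Which atoms make up the diene? Four carbons in a row do: C8, C2, C5 and C1. C8 is double-bonded to C2, C2 is singly bonded to C5, and C5 is double-bonded to C1. C1 is a terminal methylene carbon. C2 and C5 each bear one hydrogen, and C8 bears one hydrogen and the chain.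

What does the diene meet? It meets the second alkene of the same molecule, the double bond between C9 and C4. C4 is a methylene end with two hydrogens, and C9 bears the methoxy group and the chain, with no hydrogen.

Which bonds change? Two bonds form: C1-C4 joins the two methylene ends, and C8-C9 joins the two carbons at the ends of the chain. C1-C5 drops to a single bond. C2-C8 drops to a single bond. C4-C9 drops to a single bond. C5-C2 rises to a double bond. The carbon-oxygen bonds of the methoxy group and the bonds of the chain appear on neither list of changes.

What is new in the product? A six-membered carbon ring now carries one double bond, and a five-membered carbon ring, closed by the chain, shares the new C8-C9 bond with it. C9 now bears four non-hydrogen substituents, the methoxy group among them, and C8 keeps one hydrogen.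

Gas phase, electronic energies, barriers from the reactant at its lowest located minimum; the geometries come from B3LYP-D3(BJ)/def2-SVP. This step's barrier is 26.8 kcal/mol at B3LYP-D3(BJ)/def2-SVP and 29.5 kcal/mol at B3LYP-D3(BJ)/def2-TZVP: it moves by +2.7 kcal/mol. Of its class 329 steps are computed alike: for them that move has a median of +2.9 kcal/mol, and eight of ten lie between +1.6 kcal/mol and +4.2 kcal/mol: this step lies inside that span. In eight of ten or more of these steps the class's median, added to the barrier at B3LYP-D3(BJ)/def2-SVP, gave the barrier at B3LYP-D3(BJ)/def2-TZVP to within 1.3 kcal/mol: on a next step of the class computed alike allow for that much. Tried on this step: 29.7 kcal/mol expected, 29.5 kcal/mol found at B3LYP-D3(BJ)/def2-TZVP: off by 0.2 kcal/mol, inside the allowance.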